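`c1ccc([C:6]#[N+:2][S-:4])cc1.C[C:9](C1CC1)=[CH2:1]`

A phenyl ring sits on C6, and C6 is joined to N2, which carries S4 at the end of the chain. N2 bears a formal plus charge and S4 a formal minus charge. In the other partner, C9 carries a methyl group and a cyclopropyl ring, while C1 at the other end of the double bond is a plain methylene end. The step as drawn is `c1ccc([C:6]#[N+:2][S-:4])cc1.C[C:9](C1CC1)=[CH2:1]>>C[C@:9]1(C2CC2)[S:4][N:2]=[C:6](c2ccccc2)[CH2:1]1`. As drawn, from left to right, this step is a 1,3-dipolar cycloaddition of a nitrile sulfide to an alkene. The new bonds are C6-C1 and S4-C9. C1-C9 drops to a single bond, and C6-N2 drops from a triple to a double bond. The product is a five-membered ring with sulfur and nitrogen next to each other.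

How high should the climb be? The forecaster reasoned that a nitrile sulfide should be a reactive dipole with a small frontier gap to an ordinary alkene. It thought the alkene lacked activation by conjugation. The forecaster reasoned that the methyl and cyclopropyl groups should get in the way around C9. The phenyl group on C6 should stabilise the dipole somewhat and raise the barrier slightly. The forecaster argued that the new carbon-carbon and sulfur-carbon sigma bonds should outweigh the pi components lost from the triple and double bonds. It expected the dipole character to be discharged into a neutral ring conjugated with the phenyl group. The forecaster concluded that the ring product should lie below the separated reactants.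

In what comes next, unless something else is named, barriers are counted from the separated molecules and given in electronic energy, in the gas phase, at ωB97M-V/def2-TZVP//B3LYP-D3(BJ)/def2-SVP. For this step the calculation finds a barrier of 10.5 kcal/mol in electronic energy above the separated molecules at ωB97M-V/def2-TZVP//B3LYP-D3(BJ)/def2-SVP in the gas phase. The blind forecast of 15.0 kcal/mol for the barrier in electronic energy above the separated molecules at ωB97M-V/def2-TZVP//B3LYP-D3(BJ)/def2-SVP in the gas phase came out 4.5 kcal/mol too high.

The count can also start elsewhere. The two partners can first settle into a complex. From that starting point the calculation has a barrier of 17.1 kcal/mol in electronic energy above the complex of the two partners at ωB97M-V/def2-TZVP//B3LYP-D3(BJ)/def2-SVP in the gas phase.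

Next, keep the geometries and change the method. On the geometries optimised at B3LYP-D3(BJ)/def2-SVP, the saddle point's and those of the minima on both sides, the barrier in electronic energy above the separated molecules in the gas phase comes to 5.1 kcal/mol at B3LYP-D3(BJ)/def2-SVP, 5.4 kcal/mol at B3LYP-D3(BJ)/6-31G(d), 11.2 kcal/mol at ωB97X-D/6-311+G(d,p) and 10.5 kcal/mol at ωB97M-V/def2-TZVP. Take first the swap of basis set alone. With B3LYP-D3(BJ)/def2-SVP as the reference, B3LYP-D3(BJ)/6-31G(d)//B3LYP-D3(BJ)/def2-SVP moves the barrier, counted from the separated molecules, by no more than 0.3 kcal/mol, in electronic energy in the gas phase: the two values count as about the same. Now the swap of both functional and basis set. With B3LYP-D3(BJ)/def2-SVP as the reference, ωB97X-D/6-311+G(d,p)//B3LYP-D3(BJ)/def2-SVP gives a barrier, counted from the separated molecules, that is 6.1 kcal/mol higher, in electronic energy in the gas phase.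

That leaves the place where the step leads. The path ends with a -44.0 kcal/mol reaction energy in electronic energy between the minima at the two ends of the path at ωB97M-V/def2-TZVP//B3LYP-D3(BJ)/def2-SVP in the gas phase. The geometry level gives a -34.9 kcal/mol reaction energy in electronic energy between the minima at the two ends of the path at B3LYP-D3(BJ)/def2-SVP in the gas phase. The separated molecules give a -52.0 kcal/mol reaction energy in electronic energy between the separate, relaxed molecules of the two sides at ωB97M-V/def2-TZVP//B3LYP-D3(BJ)/def2-SVP in the gas phase. The blind forecast of -52.0 kcal/mol for the reaction energy in electronic energy between the separate, relaxed molecules of the two sides at ωB97M-V/def2-TZVP//B3LYP-D3(BJ)/def2-SVP in the gas phase came out exactly right, which counts as a hit.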